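A fluorine directly on a reacting carbon of one ketene and a bromine one carbon away from a reacting carbon of the other: that is what the structures carry, as drawn, in `O=[C:9]=[CH:5]F.BrC=[C:1]=[O:6]>>O=[C:9]1[C@H:5](F)/[C:1](=C/Br)[O:6]1`. As drawn, from left to right, this step is a [2+2] cycloaddition of two ketenes to a 4-alkylidene beta-lactone (the diketene type). The fluoroketene, `O=[C:9]=[CH:5]F`, has C9 as its central carbon, which holds a terminal oxygen and is double-bonded to C5. C5 is the end carbon of the ketene and bears the fluorine and one hydrogen, so a halogen stands directly on this reacting atom. The bromoketene, `BrC=[C:1]=[O:6]`, has C1 as its central carbon, double-bonded to O6 on one side and, on the other, to a carbon that bears the bromine and one hydrogen. The bromine therefore stands on the atom next to C1, and neither C1 nor O6 carries a halogen of its own. Two bonds form. C5-C1 forms between the fluorine-bearing carbon of the fluoroketene and the central carbon of the bromoketene. C9-O6 forms between the central carbon of the fluoroketene and the oxygen of the bromoketene. Within the fluoroketene, C5-C9 drops to a single bond. Within the bromoketene, C1-O6 drops to a single bond. Each of these two pairs of atoms stays bonded in the product, `O=[C:9]1[C@H:5](F)/[C:1](=C/Br)[O:6]1`. That product holds a four-membered ring. Going round it, the atoms are C9, C5, C1 and O6. C9 keeps its oxygen as a carbonyl group outside the ring, and O6 now links C9 to C1. C5 keeps its fluorine and its hydrogen and is drawn as a stereocentre. C1 keeps its double bond to the carbon that bears the bromine, and this bromomethylidene group stands outside the ring, with the geometry of its double bond defined in the drawing.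

Energies are electronic, at B3LYP-D3(BJ)/def2-SVP in the gas phase, counted from the complex of the two partners; how far a bond has come means the share made of its change in Wiberg bond order between the path's two ends. This step's barrier is 13.1 kcal/mol and its reaction energy -36.8 kcal/mol. At the saddle point C5-C1 measures 1.83 Å (bond order 0.49) and C9-O6 measures 2.67 Å (bond order 0.09). At the saddle point the two forming bonds have come 30% of their way on the mean; its class, 251 steps computed alike, has a median of 33%, with eight of ten from 26% to 44%: this step lies inside that span. Of these steps the half with a reaction energy of -30.8 kcal/mol or under has its saddle points at a median of 28%, the other half at 39%: in this class the bonds have come less far at the saddle points of the more downhill steps; this step is of the more downhill half. Three classes computed alike, in the order of their median reaction energies, each with that median and with the median of how far the bonds have come at its saddle points: an allylboration of an aldehyde, 67 steps: -36.4 kcal/mol, 38%; this step's class, 251 steps: -30.8 kcal/mol, 33%; a Nazarov cyclisation, 34 steps: -2.8 kcal/mol, 45%. In 97 of every 100 steps of this step's class the bond that stands in C5-C1's place is further along at the saddle point than the one in C9-O6's, in 0 the other way round; in 3 the two are level or no call can be made; in this step C5-C1 is the further along. A next step of this step's class has 11 points to allow for around the class's median: eight of ten or more of its steps keep within that; less far the more downhill that next step is.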